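What happens when this terminal alkyne meets cyclohexyl azide, and what is the barrier?

Let us begin with the drawn structures. `c1c(ccc(COc2cc3c(cc2)ncnc3Oc2cc(ccc2)[C:8]#[CH:3])c1)S(NC)(=O)=O.C1CCC([N:6]=[N+:9]=[N-:1])CC1>>O(c1cc2c(Oc3cc(-[c:8]4[n:1][n:9][n:6](C5CCCCC5)[cH:3]4)ccc3)ncnc2cc1)Cc1ccc(S(NC)(=O)=O)cc1`. On the left, the substrate ends in a carbon-carbon triple bond between C8 and C3. C3 carries a hydrogen, and C8 is bonded to a benzene ring. The cyclohexyl azide has its ring on N6, with N9 in the middle of the nitrogen chain and N1 at its end. On the right, C8, C3, N6, N9 and N1 make up one ring. The new bonds are C3-N6 and C8-N1. The rest of both molecules is unchanged as drawn.

The drawing shows a cycloaddition of an azide to a terminal alkyne that gives the 1,4-triazole.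

How would somebody reason from these structures? The forecaster had the structures, the bonds that change, the method and the questions, but no number. The forecaster judged that the remote groups of the substrate should hardly matter. The forecaster reasoned that the barrier would come mainly from bending the linear azide and the alkyne. It thought that partly sacrificing the azide's delocalisation would add to this cost. It expected the new sigma bonds to pay this back. It expected aryl conjugation and dispersion contact between the two large partners to pull the value down a little.

The forecaster then turned to the geometry. The forecaster reasoned that a very exothermic ring formation would give an early transition state with both forming bonds long. It reasoned that the unhindered C3 could approach N6 more closely. It expected C8 to stabilise developing charge through its aryl group and to stay further from N1.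

Now for the energies.

A neural network potential named OrbMol v2 supplied both geometries and energies. The potential approximates ωB97M-V/def2-TZVPD. Geometries and energies both include a correction from a small network taught on related steps at the potential's target DFT level.

The measure is gas-phase electronic energy, from the separated molecules.

The ring closure comes with a -78.7 kcal/mol reaction energy between the separate, relaxed molecules of both sides. The climb itself comes out as a barrier of 15.0 kcal/mol. The blind guess of 18.0 kcal/mol for the barrier turned out 3.0 kcal/mol too high. The path was traced from one initial conformer.

Next comes the geometry of the saddle point. The charges and the Wiberg bond orders were computed with GFN2-xTB. The saddle point shows C3-C8 with a bond order of 2.51 at the transition state, N6-N9 with a bond order of 1.51 and N9-N1 with a bond order of 2.03. The two new bonds appear beside them as C3-N6 with a bond order of 0.27 and C8-N1 with a bond order of 0.25.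

The finished ring has C3-N6 of length 1.35 Å in the path's last minimum and a C8-N1 distance of 1.36 Å at the end of the path.

Then come the two distances at the transition state, one at a time. The calculation puts the first of them at a C3-N6 distance of 2.09 Å at the saddle. The forecast of 2.12 Å for C3-N6 proved 0.03 Å too long. For the other new bond, the optimised structure shows C8-N1 of length 2.16 Å at the saddle. The guess of 2.24 Å for C8-N1 proved 0.08 Å too long.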